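`O=[C:3]=[CH:8]Cl.COC(C)=[C:1]=[O:4]`

Two bonds have to be made in this step, and both join the two molecules: C8-C1 forms between the chlorine-bearing carbon of chloroketene and the central carbon of methoxy(methyl)ketene, and C3-O4 forms between the central carbon of chloroketene and the oxygen of methoxy(methyl)ketene. No bond breaks outright as drawn: C8-C3 drops to a single bond, and C1-O4 drops to a single bond. The whole change is written `O=[C:3]=[CH:8]Cl.COC(C)=[C:1]=[O:4]>>CO/C(C)=[C:1]1\[C@H:8](Cl)[C:3](=O)[O:4]1`.

Chloroketene is `O=[C:3]=[CH:8]Cl`. Its central carbon, C3, carries an unlabelled oxygen by a double bond. Its other end, C8, carries the chlorine and one hydrogen, so the chlorine sits directly on a reacting atom.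

Methoxy(methyl)ketene is `COC(C)=[C:1]=[O:4]`. Its central carbon, C1, has O4 on one side and an unlabelled carbon on the other. That unlabelled carbon holds the methoxy group and the methyl group, which therefore stand next to a reacting atom and on none.

The product, `CO/C(C)=[C:1]1\[C@H:8](Cl)[C:3](=O)[O:4]1`, contains one four-membered ring, made of three carbon atoms and one oxygen atom. Going round this ring, the atoms are C1, C8, C3 and O4, with O4 bonded to both C3 and C1. Each molecule gives two adjacent atoms to the ring: C8 and C3 come from chloroketene, C1 and O4 from methoxy(methyl)ketene. The chlorine and the hydrogen remain on C8, now a stereocentre of the ring. C3 keeps its unlabelled oxygen as a carbonyl group, which makes C3 and O4 the ester linkage of a cyclic ester. The methoxy and methyl groups remain on the unlabelled carbon, which stands outside the ring, doubly bonded to C1.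

For this reaction's class there is a card, counted over 44 reactions that we computed ourselves; as drawn, each is a [2+2] cycloaddition of two ketenes to a 4-alkylidene beta-lactone (the diketene type), and each has a path that joins its two ends; all of them pair ketene or a monosubstituted ketene with a disubstituted ketene, and have 8 to 10 non-hydrogen atoms in all. At ωB97M-V/def2-TZVP//B3LYP-D3(BJ)/def2-SVP in the gas phase, all energies are electronic; a barrier counts from the separated molecules. On the card the middle eight tenths of the barriers run from 9.5 kcal/mol to 20.2 kcal/mol, around a median of 15.7 kcal/mol. With each member left out in turn, the median of the others misses its barrier by 3.5 kcal/mol on the mean and comes within two kcal/mol for 43% of them. The card's estimate for this reaction, made without it, comes to 15.9 kcal/mol. Its calculated barrier is 13.5 kcal/mol. This barrier lies inside the span in which eight of ten of the card's barriers lie. The estimate is 2.4 kcal/mol too high; this miss is smaller than the card's mean error, 3.5 kcal/mol. At the saddle point, C8-C1 measures 1.63 Å to 2.05 Å in eight of ten of the card's reactions, 1.91 Å by the card's estimate and 1.93 Å in the calculation; C3-O4 measures 2.18 Å to 2.51 Å in eight of ten of the card's reactions, 2.42 Å by the card's estimate and 2.33 Å in the calculation. The saddle point is early, judged by how far the bond changes have come.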